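Start with what you can read off the drawing: `C[C:2](=[CH2:4])/[CH:1]=[C:8](/F)[CH3:3]>>C/[C:2]([CH3:4])=[CH:1]/[C:8](F)=[CH2:3]`. On the left, C8 carries the fluorine and the methyl carbon C3, and C3 holds H3. C1 sits next to C8 with one hydrogen of its own. C2 carries a methyl group and the methylene end C4. What changes across the arrow? H3 moves from C3 to C4, so H3-C4 forms and H3-C3 breaks. In the drawing, C3-C8 rises to a double bond and C8-C1 drops to a single bond. C1-C2 rises to a double bond and C2-C4 drops to a single bond. The fluorine stays on C8 on both sides, and the methyl group stays on C2. As drawn, from left to right, this step is a [1,5]-sigmatropic hydrogen shift.

What would you expect from these structures alone? The forecaster pictured H3 shared between C3 and C4 at the saddle point. From that picture you would expect a single smooth stage from one end of the path to the other. The forecaster reasoned that reactant and product would lie close in energy, since each would carry one fluorine and two methyl-type groups. A step that balanced should have its transition state near the midpoint. Neither bond change should lead the other. The forecaster judged the barrier from simple dienes with a conformational cost on top.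

Now walk the path with me. What follows is electronic energy at B3LYP-D3(BJ)/def2-SVP in the gas phase, with each barrier counted from the minimum at the reactant end of the path, wherever nothing else is named. Bond orders are Wiberg bond orders in the IAO basis and charges are IAO charges. Keep your eye on H3, with C4 on one side and C3 on the other. 5% into the stretch of the path in which the bonds change, the electronic energy at B3LYP-D3(BJ)/def2-SVP in the gas phase stands at 15.9 kcal/mol above the minimum at the reactant end of the path; H3-C4 is 2.04 Å long (bond order 0.05), H3-C3 is 1.11 Å long (0.88).

Then comes the pass. How high does it stand? The calculation finds a 38.6 kcal/mol barrier at ωB97M-V/def2-TZVP//B3LYP-D3(BJ)/def2-SVP in the gas phase, in electronic energy, above the minimum at the reactant end of the path. Beside it stands a 34.3 kcal/mol barrier at B3LYP-D3(BJ)/def2-SVP in the gas phase, in electronic energy, above the minimum at the reactant end of the path. The blind forecast of 36.0 kcal/mol for the barrier in electronic energy above the minimum at the reactant end of the path at B3LYP-D3(BJ)/def2-SVP in the gas phase lies 1.7 kcal/mol over the calculated value and counts as a hit.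

Where on the stretch does the transition state lie? The transition state lies at 51% of the stretch of the path in which the bonds change. The blind forecast that the transition state would be central holds: early or late is judged here by the bond orders: on average the two forming and breaking bonds have come 50% of their way at the transition state (early under 40%, late over 60%), which makes it central; the place on the way, in per cent of the stretch, is a second measure.

Do H3-C3 and H3-C4 move together, or one after the other? The blind forecast that the two bonds would change together along the path holds: along the path H3-C3 and H3-C4 change together.

And how many stages does the path run in? The forecast that the path would run in one stage holds: the path has a single stage.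

Go on over the saddle point. Look again at H3-C4 and H3-C3. 77% into the stretch of the path in which the bonds change, the electronic energy at B3LYP-D3(BJ)/def2-SVP in the gas phase stands at 21.8 kcal/mol above the minimum at the reactant end of the path; H3-C4 is 1.13 Å long (bond order 0.83), H3-C3 is 1.83 Å long (0.11). From the point at 77% of that stretch the energy has 21.6 kcal/mol yet to fall to the minimum at the product end of the path. The calculation gives a 0.2 kcal/mol reaction energy at B3LYP-D3(BJ)/def2-SVP in the gas phase, in electronic energy, between the minima at the two ends of the path.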